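`[H]/[N:2]=[CH:4]\O.[OH:8][CH:5]=[CH2:6]`

Six atoms make up the ring in which the bonds change at the saddle point: N2, C4, C6, C5, O8 and H8. The two reactants are `[H]/[N:2]=[CH:4]\O` and `[OH:8][CH:5]=[CH2:6]`, and the product is `O[CH:4]([NH2:2])[CH2:6][CH:5]=[O:8]`. In the imine partner, N2 is joined to C4 by a double bond, and C4 also carries a hydroxyl group. In the enol partner, the methylene carbon C6 is joined to C5 by a double bond, and C5 bears the hydroxyl oxygen O8 with its hydrogen H8. Reading the product against these structures shows what has to happen. C4-C6 forms and links the two molecules. N2-H8 forms, and O8-H8 breaks, so the hydrogen passes from oxygen to nitrogen. C6-C5 drops to a single bond. C5-O8 rises to a double bond, which leaves an aldehyde group at this end of the chain. C4-N2 drops to a single bond, and N2 ends as an amino group on a carbon that keeps its hydroxyl group. Six bonds change, and each of them is an edge of the ring.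

The saddle point and the minima on both sides were optimised at B3LYP-D3(BJ)/def2-SVP; each further level is a single point on those geometries. How high is the climb from the two free molecules to the ring, and by how much does the number move when the level changes? For the convention, barriers are counted from the separated molecules; unless something else is named they are given in electronic energy, in the gas phase, at B3LYP-D3(BJ)/def2-SVP. For the geometry's own level the calculation gives an 8.9 kcal/mol barrier in electronic energy above the separated molecules at B3LYP-D3(BJ)/def2-SVP in the gas phase. Removing the dispersion correction while keeping the basis set, the calculation gives a 13.3 kcal/mol barrier in electronic energy above the separated molecules at B3LYP/def2-SVP//B3LYP-D3(BJ)/def2-SVP in the gas phase. As for the correction itself, at B3LYP-D3(BJ)/def2-SVP, in electronic energy, the D3(BJ) dispersion term lowers the barrier, counted from the separated molecules, by 4.5 kcal/mol. Next come the two levels with the triple-zeta basis set. For the one the calculation gives a 17.6 kcal/mol barrier in electronic energy above the separated molecules at M06-2X/def2-TZVP//B3LYP-D3(BJ)/def2-SVP in the gas phase. Against the geometry's own level, in electronic energy in the gas phase, the change from B3LYP-D3(BJ)/def2-SVP to M06-2X/def2-TZVP//B3LYP-D3(BJ)/def2-SVP raises the barrier, counted from the separated molecules, by 8.7 kcal/mol. For the other the calculation gives a 17.5 kcal/mol barrier in electronic energy above the separated molecules at ωB97M-V/def2-TZVP//B3LYP-D3(BJ)/def2-SVP in the gas phase. Here too the comparison is with the geometry's own level: in electronic energy in the gas phase, the change from B3LYP-D3(BJ)/def2-SVP to ωB97M-V/def2-TZVP//B3LYP-D3(BJ)/def2-SVP raises the barrier, counted from the separated molecules, by 8.6 kcal/mol.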